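A: How high is the barrier of the step `[CH:8]#[N+:6][S-:5].Fc1ccc([CH:7]=[O:4])cc1>>Fc1ccc([C@H:7]2[S:5][N:6]=[CH:8][O:4]2)cc1`, and how far does that number depend on the level of theory?

B: Begin with the bonds. Two bonds form, C8-O4 and S5-C7, and neither of them is present on the left. No bond is drawn as breaking outright; instead, two multiple bonds each give up one bond. O4-C7, the carbonyl double bond, drops to a single bond. C8-N6, a triple bond on the left, stands as a double bond on the right. On the left, N6 carries a positive formal charge and S5 a negative one, while the right side carries no formal charges. C8 holds one hydrogen, and C7 holds a hydrogen and the para-fluorophenyl ring. The product holds a five-membered ring. Its atoms run C7, S5, N6, C8, O4 and back to C7.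

The step drawn here, read from left to right, is a 1,3-dipolar cycloaddition of a nitrile sulfide to a carbonyl group.

The saddle point and the minima on both sides were optimised at B3LYP-D3(BJ)/def2-SVP, and every other level here is a single point on those same structures. That leaves three questions open. How high does the saddle point stand? What number comes out at each level for these structures? What does the reaction energy come to?

Unless something else is named, an energy here is an electronic energy at B3LYP-D3(BJ)/def2-SVP in the gas phase and a barrier is counted from the separated molecules. With the optimised structures in hand, the calculation finds a barrier that comes to 3.7 kcal/mol in electronic energy above the separated molecules at B3LYP-D3(BJ)/def2-SVP in the gas phase. Taking the same structures to a second level brings a barrier that comes to 5.7 kcal/mol in electronic energy above the separated molecules at B3LYP-D3(BJ)/def2-TZVP//B3LYP-D3(BJ)/def2-SVP in the gas phase. A third level, with another functional and another basis set, brings a barrier that comes to 7.8 kcal/mol in electronic energy above the separated molecules at M06-2X/6-311+G(d,p)//B3LYP-D3(BJ)/def2-SVP in the gas phase.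

Now the product side of the step. The structures on both sides yield a reaction energy of -30.4 kcal/mol in electronic energy between the separate, relaxed molecules of the two sides at B3LYP-D3(BJ)/def2-SVP in the gas phase. The second level yields a reaction energy of -28.9 kcal/mol in electronic energy between the separate, relaxed molecules of the two sides at B3LYP-D3(BJ)/def2-TZVP//B3LYP-D3(BJ)/def2-SVP in the gas phase. The third level yields a reaction energy of -34.6 kcal/mol in electronic energy between the separate, relaxed molecules of the two sides at M06-2X/6-311+G(d,p)//B3LYP-D3(BJ)/def2-SVP in the gas phase.

What is each shift in the barrier against the level of the geometry? In electronic energy in the gas phase, the change from B3LYP-D3(BJ)/def2-SVP to B3LYP-D3(BJ)/def2-TZVP//B3LYP-D3(BJ)/def2-SVP raises the barrier, counted from the separated molecules, by 2.0 kcal/mol. For the third level, in electronic energy in the gas phase, the change from B3LYP-D3(BJ)/def2-SVP to M06-2X/6-311+G(d,p)//B3LYP-D3(BJ)/def2-SVP raises the barrier, counted from the separated molecules, by 4.1 kcal/mol.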